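How high is the barrier for this step, and how stretched are the breaking bonds at its transition state?

Begin with what the forecaster could see, and what not. The forecaster could see the structures and the bonds that change, and it could see no number of any calculation. The reaction as drawn is this: `O1[C@@H:7](Oc2c(=O)c3c(cc(O)cc3O)oc2-c2ccc(O)cc2)[C@H:6]([O:8][C:2](C)=[O:9])[C@@H](O)[C@H](OC(C)=O)[C@H]1CO>>[OH:9][C:2](C)=[O:8].OC[C@H]1O[C:7](Oc2c(=O)c3c(O)cc(cc3oc2-c2ccc(O)cc2)O)=[CH:6][C@@H](O)[C@@H]1OC(C)=O`. Read left to right, the step is a loss of acetic acid from an acetate.

Read the structures with care. In the reactant, C6 of the six-membered ring carries the acetate through O8, with C2 as the carbonyl carbon and O9 as the carbonyl oxygen. C7, next to C6, bears H7, the ring oxygen and the oxygen of the large fused heterocycle. In the products, O9-H7 forms, while O8-C6 and C7-H7 break. C2-O8 turns into a double bond, C2-O9 becomes a single bond, and C6-C7 becomes a double bond.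

The forecaster pictured O9 reaching across to take H7, with O8-C6 breaking in one concerted act. It expected the carbon-oxygen cleavage to be further advanced than the proton transfer, with a carboxylate-like acetate and positive character on C6. The forecaster reasoned that C6 would get some help as a secondary ring carbon, but that its electronegative neighbours should disfavour cationic character there. It judged that the hydrogen on C7 should be somewhat activated, and that donation from two oxygens into the forming double bond would give partial compensation. The forecaster thought the ring would have to distort to bring H7 and the acetate close, and that this would cost energy. The forecaster concluded that the penalties should outweigh the compensation in the free energy barrier. For the geometry it expected O8-C6 to be strongly stretched. The forecaster reasoned that the withdrawing groups would keep the proton transfer from falling too far behind the cleavage, and it pictured C7-H7 as stretched, with H7 roughly central between its two partners.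

Now the calculation. The neural network potential OrbMol v2 produced geometries and energies. The potential was fitted to ωB97M-V with def2-TZVPD. A small network taught on like steps at the potential's target DFT level adjusted the electronic energies and left the geometries unchanged. From here on, the scale is gas-phase free energy (1 atm, 298 K, Grimme's treatment of low modes), from the reactant-side minimum.

Taking the two sides of the step, the calculation reports a 4.8 kcal/mol reaction energy between the path's two minima, with the products still together as one complex. The step itself demands a barrier of 49.0 kcal/mol; the blind guess of 48.0 kcal/mol for the barrier proved 1.0 kcal/mol too low. A single initial conformer lies behind the barrier.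

Turn to the atoms, with the forming bond as the place to begin. The new hydroxyl group of the acetic acid shows an O9-H7 separation of 0.98 Å at the product end of the path. Beside it stands an O9-H7 distance of 1.25 Å at the transition state.

Next come the bond orders: the bond orders are of Wiberg's kind, computed with GFN2-xTB. Around the acetate carbon and in the ring, the saddle point has C2-O9 with a bond order of 1.39 in the transition structure, C2-O8 with a bond order of 1.50 and C6-C7 with a bond order of 1.30. The bonds that form or break have O9-H7 with a bond order of 0.42, O8-C6 with a bond order of 0.34 and C7-H7 with a bond order of 0.40.

The link between C6 and the acetate shows O8-C6 of length 1.43 Å in the path's first minimum. Set beside it stands an O8-C6 distance of 1.98 Å at the saddle point, and the forecast of 2.10 Å for O8-C6 turned out 0.12 Å too long.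

The bond that holds H7 on the ring has C7-H7 of length 1.09 Å at the reactant end. Opposite that value stands a C7-H7 distance of 1.36 Å at the transition state; the guess of 1.30 Å for C7-H7 was 0.06 Å too short. The correction enters the electronic energy only, and the thermal terms are the potential's own.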